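`Fc1cc(F)cc([C:3]2=[C:8](Cl)[CH2:7][C:4](=[O:6])[CH2:1]2)c1`

Let me start with what is drawn. C4 carries the oxygen O6 as a ketone. On either side of C4 stands a methylene carbon, C1 and C7. C7 is bonded to C8, which bears the chlorine. C1 is bonded to C3, which bears a phenyl ring with two fluorines. C3 and C8 share the double bond. The ring has five atoms: C3, C8, C7, C4 and C1. I write the step down: `Fc1cc(F)cc([C:3]2=[C:8](Cl)[CH2:7][C:4](=[O:6])[CH2:1]2)c1>>[O+:6]#[C-:4].Fc1cc(F)cc([C:3]([C:8](Cl)=[CH2:7])=[CH2:1])c1`.

The step drawn here, read from left to right, is a cheletropic loss of carbon monoxide from a cyclic ketone to a diene.

Now I count the changes. C7-C4 breaks. C1-C4 breaks. That takes C4 out of the ring with O6 still on it. C4-O6 is a double bond on the left and a triple bond on the right. C7-C8 rises to a double bond. C3-C1 rises to a double bond. C8-C3 drops to a single bond. The chlorine stays on C8, and the phenyl ring stays on C3.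

Two questions are open. How high is the saddle point of this step? And how far does that number differ from level to level?

I fix the structures next. The saddle point and the minima on both sides were optimised at B3LYP-D3(BJ)/def2-SVP. Every other level I take up is a single point on those geometries. The level is B3LYP-D3(BJ)/def2-SVP in the gas phase and the energies are given in electronic energy, unless something else is named; a barrier is counted from the minimum at the reactant end of the path.

I begin with the geometry's own level. Here the calculation finds a barrier of 56.5 kcal/mol in electronic energy above the minimum at the reactant end of the path at B3LYP-D3(BJ)/def2-SVP in the gas phase. For the two ends of the step I note a 29.8 kcal/mol reaction energy in electronic energy between the minima at the two ends of the path at B3LYP-D3(BJ)/def2-SVP in the gas phase.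

Now the next level, with another functional and another basis set. The saddle point stands at a barrier of 59.7 kcal/mol in electronic energy above the minimum at the reactant end of the path at PBE0-D3(BJ)/def2-TZVP//B3LYP-D3(BJ)/def2-SVP in the gas phase. The ends of the step are apart by a 36.0 kcal/mol reaction energy in electronic energy between the minima at the two ends of the path at PBE0-D3(BJ)/def2-TZVP//B3LYP-D3(BJ)/def2-SVP in the gas phase. I write the shift beside it. In electronic energy in the gas phase, the change from B3LYP-D3(BJ)/def2-SVP to PBE0-D3(BJ)/def2-TZVP//B3LYP-D3(BJ)/def2-SVP raises the barrier, counted from the minimum at the reactant end of the path, by 3.2 kcal/mol.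

I take a third functional. This time the saddle point comes out with a barrier of 57.0 kcal/mol in electronic energy above the minimum at the reactant end of the path at ωB97M-V/def2-TZVP//B3LYP-D3(BJ)/def2-SVP in the gas phase. For the step as a whole I have a 24.3 kcal/mol reaction energy in electronic energy between the minima at the two ends of the path at ωB97M-V/def2-TZVP//B3LYP-D3(BJ)/def2-SVP in the gas phase. Again the shift. In electronic energy in the gas phase, the change from B3LYP-D3(BJ)/def2-SVP to ωB97M-V/def2-TZVP//B3LYP-D3(BJ)/def2-SVP moves the barrier, counted from the minimum at the reactant end of the path, by 0.5 kcal/mol, which counts as about the same.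

Two levels remain. They share one functional and differ in basis set, so I take them as a pair. With the first basis set I read a barrier of 64.2 kcal/mol in electronic energy above the minimum at the reactant end of the path at ωB97X-D/def2-SVP//B3LYP-D3(BJ)/def2-SVP in the gas phase, and for the ends a 34.1 kcal/mol reaction energy in electronic energy between the minima at the two ends of the path at ωB97X-D/def2-SVP//B3LYP-D3(BJ)/def2-SVP in the gas phase. In electronic energy in the gas phase, the change from B3LYP-D3(BJ)/def2-SVP to ωB97X-D/def2-SVP//B3LYP-D3(BJ)/def2-SVP raises the barrier, counted from the minimum at the reactant end of the path, by 7.7 kcal/mol.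

I go on to the second basis set. The saddle point now stands at a barrier of 59.8 kcal/mol in electronic energy above the minimum at the reactant end of the path at ωB97X-D/6-311+G(d,p)//B3LYP-D3(BJ)/def2-SVP in the gas phase, and the ends of the step show a 28.3 kcal/mol reaction energy in electronic energy between the minima at the two ends of the path at ωB97X-D/6-311+G(d,p)//B3LYP-D3(BJ)/def2-SVP in the gas phase. In electronic energy in the gas phase, the change from B3LYP-D3(BJ)/def2-SVP to ωB97X-D/6-311+G(d,p)//B3LYP-D3(BJ)/def2-SVP raises the barrier, counted from the minimum at the reactant end of the path, by 3.3 kcal/mol.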